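The bonds to be made in `C/[C:6](=[CH:5]\N)[CH:9](C)[CH:3]=O>>C[C:6]1([CH:3]=O)[CH:5](N)[CH:9]1C` are C9-C5 and C6-C3, and the bond to be broken is C9-C3. By its class are meant the steps of two public data sets, computed anew, that share its pattern of bonds formed, broken and changed in order between the same elements.

The reactant is an open-chain aldehyde that also holds a carbon-carbon double bond, drawn between C6 and C5. C5 carries the amino group and one hydrogen. C6 carries a methyl group and is joined by a single bond to C9, the saturated carbon of the chain. C9 carries one hydrogen, a second methyl group and the formyl carbon C3, which bears its own hydrogen and a doubly bonded oxygen. The two species drawn are isomers, and this step leads from one molecule to one molecule. The amino group stays on C5, the methyl groups stay on C6 and C9, and each hydrogen stays on the carbon that bears it in the reactant. The carbon-oxygen double bond of the formyl group is drawn unchanged on both sides of the arrow.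

Across the arrow, C9-C3 breaks and the formyl group passes to the neighbouring carbon, where C6-C3 forms. C6-C5 drops to a single bond. C9-C5 forms between two carbons that are linked in the reactant only through C6.

The product is a cyclopropane, its three-membered ring made up of C5, C6 and C9. C6 is now a quaternary carbon bearing the methyl and formyl groups.

At the saddle point of the calculation, the reacting atoms form a ring of four atoms.

Barriers from the minimum at the reactant end of the path, in electronic energy, in the gas phase, on geometries optimised at B3LYP-D3(BJ)/def2-SVP.

From B3LYP/def2-SVP to B3LYP-D3(BJ)/def2-SVP this step's barrier goes from 65.7 kcal/mol to 65.5 kcal/mol: by -0.2 kcal/mol.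

The class's own record, 256 steps computed alike: a median move of -0.5 kcal/mol, eight of ten from -1.8 kcal/mol to +0.2 kcal/mol: this step lies inside that span.

A small median move, -0.5 kcal/mol: what counts on a next step of this class computed alike is the allowance, 1.3 kcal/mol around the barrier at B3LYP/def2-SVP with the median added: it held in eight of ten or more of these steps.

For this step the sum is 65.2 kcal/mol and the barrier at B3LYP-D3(BJ)/def2-SVP 65.5 kcal/mol: 0.3 kcal/mol apart, within the allowance; taken as it is, the barrier at B3LYP/def2-SVP misses that at B3LYP-D3(BJ)/def2-SVP by 0.2 kcal/mol; this step is one of the 256 steps counted.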